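Start at the reactant end of the path, with the two partners, and credit nothing beyond what the drawing shows. The reaction as drawn is `C1CC1[N+:8](=[CH2:7])[O-:2].C[C:3](CO)=[CH2:6]>>C[C@:3]1(CO)[O:2][N:8](C2CC2)[CH2:7][CH2:6]1`.

As drawn, from left to right, this step is a 1,3-dipolar cycloaddition of a nitrone to an alkene.

Now the atoms, one partner at a time. In `C1CC1[N+:8](=[CH2:7])[O-:2]`, N8 carries a cyclopropyl group and the formal positive charge. It is double-bonded to the methylene carbon C7 and single-bonded to O2, which holds the formal negative charge. In `C[C:3](CO)=[CH2:6]`, C3 is double-bonded to the terminal carbon C6, and it also bears a methyl group and a hydroxymethyl group.

The other side of the arrow is `C[C@:3]1(CO)[O:2][N:8](C2CC2)[CH2:7][CH2:6]1`. That molecule holds a new five-membered ring and shows no formal charges. Walk round the ring and the atoms run O2, N8, C7, C6, C3. Two bonds form: C7-C6 joins the methylene carbon to the terminal alkene carbon, and O2-C3 joins the oxygen to the alkene carbon with the two substituents. C7-N8 drops to a single bond, and C6-C3 drops to a single bond as well. In the drawn product, C3 bears four different groups.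

A drawing holds connections, though, and no distance and no energy. Those have to come from the calculation, and its terms need fixing. Unless something else is named, an energy here is an electronic energy at B3LYP-D3(BJ)/def2-SVP in the gas phase and a barrier is counted from the complex of the two partners. By bond order is meant the Wiberg bond order in the IAO basis, by charge the IAO charge.

Take the pairs C7 with C6 and O2 with C3: what separates them, and at what energy?

26% of the way along the stretch of the path in which the bonds change, the electronic energy at B3LYP-D3(BJ)/def2-SVP in the gas phase lies 12.0 kcal/mol above the complex of the two partners; C7-C6 measures 2.37 Å (bond order 0.20), O2-C3 measures 2.40 Å (0.13).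

Where, then, does the transition state lie? The transition state lies at 44% of the stretch of the path in which the bonds change. Its shape is exo. How high does it stand? The calculation gives a barrier of 14.8 kcal/mol in electronic energy above the complex of the two partners at B3LYP-D3(BJ)/def2-SVP in the gas phase. Beside it stands a barrier of 17.3 kcal/mol in electronic energy above the complex of the two partners at ωB97M-V/def2-TZVP//B3LYP-D3(BJ)/def2-SVP in the gas phase.

How far have the two forming bonds moved by that saddle point? The two forming bonds have made 36% of their change in bond order at the transition state, on average: by that measure (under 40% early, over 60% late) it is early; where it lies on the way, in per cent of the stretch, is another measure. The path has a single stage.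

Back to C7-C6 and O2-C3: what lengths and bond orders do they reach?

99% of the way along the stretch of the path in which the bonds change, the electronic energy at B3LYP-D3(BJ)/def2-SVP in the gas phase lies 15.5 kcal/mol below the complex of the two partners; C7-C6 measures 1.56 Å (bond order 0.97), O2-C3 measures 1.60 Å (0.81). At 99% of that stretch the path is not yet at its end: the energy there lies 4.8 kcal/mol above the minimum at the product end of the path. The calculation gives a -20.3 kcal/mol reaction energy in electronic energy between the minima at the two ends of the path at B3LYP-D3(BJ)/def2-SVP in the gas phase.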